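`C[C@]1(C=O)C[C@@H:9]2[C:1](=O)[O:5][C@H:7]1[CH:4]=[CH:2]2`

Read the drawing for what sits around the reacting atoms: a methyl group and a formyl group share the quaternary carbon bonded to C7, and a methylene group sits next to C9. C7 carries the ring oxygen O5, and C9 carries the carbonyl carbon C1. A bridge through the C2-C4 double bond also links C9 and C7. The step as drawn is `C[C@]1(C=O)C[C@@H:9]2[C:1](=O)[O:5][C@H:7]1[CH:4]=[CH:2]2>>O=[C:1]=[O:5].C[C@]1(C=O)C[CH:9]=[CH:2][CH:4]=[CH:7]1`. The bonds C9-C1 and C7-O5 break, and O5 and C1 leave with the carbonyl oxygen as carbon dioxide. C9-C2, C4-C7 and C1-O5 each rise to a double bond, and C2-C4 drops to a single bond.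

The step drawn here, read from left to right, is a retro-Diels-Alder loss of carbon dioxide from the bicyclic adduct of a 2-pyrone and an alkene.

From the structures one would expect both bonds to break in one cyclic shift of six electrons. The forecaster thought that departing carbon dioxide would be an exceptionally stable fragment and would bring the barrier down against a pure hydrocarbon case. The forecaster argued that the new carbon-oxygen double bond and the conjugated diene would outweigh the two lost sigma bonds, and that the electronic energy would fall.

Now for the height of the climb: unless something else is named, an energy here is an electronic energy at ωB97M-V/def2-TZVP on geometries from B3LYP-D3(BJ)/def2-SVP in the gas phase and a barrier is counted from the reactant at its lowest located minimum. The calculation finds a barrier that comes to 39.6 kcal/mol above the reactant at its lowest located minimum, in electronic energy at ωB97M-V/def2-TZVP//B3LYP-D3(BJ)/def2-SVP in the gas phase. The blind forecast of 32.0 kcal/mol for the barrier in electronic energy above the reactant at its lowest located minimum at ωB97M-V/def2-TZVP//B3LYP-D3(BJ)/def2-SVP in the gas phase proved 7.6 kcal/mol too low.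

Zero-point energy brings a barrier that comes to 37.2 kcal/mol above the reactant at its lowest located minimum, in electronic energy with zero-point energy at ωB97M-V/def2-TZVP//B3LYP-D3(BJ)/def2-SVP in the gas phase. The enthalpy of activation is the heat content of the saddle point minus that of the reactant, with zero-point and thermal energy included. That quantity comes out as a barrier that comes to 37.5 kcal/mol above the reactant at its lowest located minimum, in enthalpy at ωB97M-V/def2-TZVP//B3LYP-D3(BJ)/def2-SVP in the gas phase. Free energy gives a barrier that comes to 36.7 kcal/mol above the reactant at its lowest located minimum, in free energy (harmonic, 1 M) at ωB97M-V/def2-TZVP//B3LYP-D3(BJ)/def2-SVP in the gas phase. The treatment of the low modes gives a barrier that comes to 36.8 kcal/mol above the reactant at its lowest located minimum, in free energy (low modes after Grimme, 1 M) at ωB97M-V/def2-TZVP//B3LYP-D3(BJ)/def2-SVP in the gas phase.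

Now keep the structures and change the method. One set of structures, the saddle point and the minima on both sides as optimised at B3LYP-D3(BJ)/def2-SVP, gives a barrier in electronic energy above the reactant at its lowest located minimum in the gas phase of 32.3 kcal/mol at B3LYP-D3(BJ)/def2-SVP, 41.7 kcal/mol at M06-2X/6-31G(d), 39.7 kcal/mol at ωB97X-D/def2-SVP, 37.5 kcal/mol at ωB97X-D/def2-TZVP and 39.6 kcal/mol at ωB97M-V/def2-TZVP.

Continuum solvent comes at the end. At B3LYP-D3(BJ)/def2-SVP, in electronic energy, a conductor-like polarizable continuum model of acetonitrile in place of the gas phase lowers the barrier, counted from the reactant at its lowest located minimum, by 1.7 kcal/mol. In the other solvent, at B3LYP-D3(BJ)/def2-SVP, in electronic energy, a conductor-like polarizable continuum model of toluene in place of the gas phase moves the barrier, counted from the reactant at its lowest located minimum, by 0.8 kcal/mol: the two values count as about the same.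

The step closes on a -6.1 kcal/mol reaction energy between the minima at the two ends of the path, in electronic energy at ωB97M-V/def2-TZVP//B3LYP-D3(BJ)/def2-SVP in the gas phase. Beyond that stands a -2.6 kcal/mol reaction energy between the separate, relaxed molecules of the two sides, in electronic energy at ωB97M-V/def2-TZVP//B3LYP-D3(BJ)/def2-SVP in the gas phase. The blind forecast of -14.0 kcal/mol for the reaction energy in electronic energy between the separate, relaxed molecules of the two sides at ωB97M-V/def2-TZVP//B3LYP-D3(BJ)/def2-SVP in the gas phase proved 11.4 kcal/mol too low.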